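Question: what does the step `[CH2:1]=[NH+:8][CH2-:4].CCO[C:3](C)=[CH2:2]>>CCO[C@:3]1(C)[CH2:4][NH:8][CH2:1][CH2:2]1` do to its atoms, and what does its barrier come to?

C1 and C4 are methylene ends on either side of N8, which carries one hydrogen and the positive charge; C1 is double-bonded to N8, and C4 bears the negative charge. In the alkene, C2 is a methylene end double-bonded to C3, and C3 carries a methyl group and an ethoxy group. As drawn, from left to right, this step is a 1,3-dipolar cycloaddition of an azomethine ylide to an alkene.

The new bond C1-C2 forms between the methylene end of the ylide and that of the alkene, and the new bond C4-C3 forms between the negatively charged end of the ylide and the alkene carbon that bears the two groups. C1-N8 drops to a single bond, and C2-C3 drops to a single bond. The product is a saturated ring of five atoms in which N8 is a neutral amine nitrogen and C3 is a stereocentre.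

Barriers are told in electronic energy, at B3LYP-D3(BJ)/def2-SVP; as its zero a barrier has the separated molecules; a solvent model enters by single points alone, on the geometries optimised in the gas phase. This step's barrier stands at 4.8 kcal/mol in the gas phase and at 6.4 kcal/mol in a conductor-like polarizable continuum model of acetonitrile: the change of medium shifts the barrier by +1.6 kcal/mol. In the class as counted, 168 steps, the barrier shifts by a median of +2.4 kcal/mol, in eight of ten steps by +1.6 kcal/mol to +3.5 kcal/mol; this step belongs to those counted and lies at the lower edge of that span. If a further step of this class is in question, add 2.4 kcal/mol to the value in the gas phase, and the result estimates that step's barrier in the conductor-like model of acetonitrile, in most cases within 1.1 kcal/mol, the farthest that the span runs from its median; the margin is on the shift alone, not on how true the continuum model is. Worked through for this step, 4.8 kcal/mol plus 2.4 kcal/mol equals 7.2 kcal/mol; computed in the conductor-like model of acetonitrile, the barrier is 6.4 kcal/mol, a distance of 0.8 kcal/mol, inside the margin; the barrier in the gas phase, left as it is, lies 1.6 kcal/mol from the value computed in the conductor-like model of acetonitrile.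

How often such an estimate holds was counted on some computed cases of the class; for further cases it may hold less often.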